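This case begins at the reactant end of the path, before any bond has started to change, with one bicyclic molecule that ends up as two molecules; the reaction as drawn is `C[Si](C)(C)[C:8]1=[CH:1][C@@:6]2(F)[C:10](=O)[O:9][C@@H:11]1[CH:5]=[CH:7]2>>O=[C:10]=[O:9].C[Si](C)(C)[c:8]1[cH:11][cH:5][cH:7][c:6](F)[cH:1]1`. As drawn, from left to right, this step is a retro-Diels-Alder loss of carbon dioxide from the bicyclic adduct of a 2-pyrone and an alkyne.

The reactant, `C[Si](C)(C)[C:8]1=[CH:1][C@:6]2(F)[CH:7]=[CH:5][C@H:11]1[O:9][C:10]2=O`, is a bicyclic lactone. Its two bridgehead atoms are C6 and C11, and three bridges of two atoms each join them: the lactone bridge through C10 and O9, the alkene bridge through C1 and C8, and the alkene bridge through C7 and C5. Any two of these bridges make up a six-membered ring.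

The atoms at the reacting bonds carry different groups. C6 carries a fluorine atom, and its neighbour C10 carries the carbonyl oxygen of the lactone. C11 carries a hydrogen atom and is bonded to O9, the ring oxygen of the lactone. C8, next to C11, carries the trimethylsilyl group. C1, which stands between C8 and C6, carries a hydrogen atom, and C5 and C7 carry one hydrogen atom each. The fluorine atom thus stands on a bridgehead carbon, and the trimethylsilyl group stands on a carbon next to the other bridgehead.

Two bonds break in this step, C6-C10 and C11-O9, and each of them ties the lactone bridge to a bridgehead. The atoms C10 and O9 leave with the carbonyl oxygen as carbon dioxide, and O9-C10, a single bond in the lactone, rises to a double bond in that molecule. No new bond joins atoms that were apart in the reactant. The remaining six carbon atoms, C6, C1, C8, C11, C5 and C7, are already linked as a six-membered ring in the reactant, and this ring becomes a benzene ring. The drawn double bonds C1-C8 and C7-C5 become bonds of that benzene ring, while C6-C1, C6-C7, C5-C11 and C11-C8 gain double-bond character.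

The drawn structures name the bonds that change; they say nothing about how far each has gone at any point of the path. In the arene, `C[Si](C)(C)[c:8]1[cH:11][cH:5][cH:7][c:6](F)[cH:1]1`, the fluorine atom remains on C6 and the trimethylsilyl group on C8, with C1 between them.

How far a bond has come means the share that it has made of its change in Wiberg bond order between the path's two ends; energies are electronic, at B3LYP-D3(BJ)/def2-SVP, in the gas phase, counted from the minimum at the reactant end of the path. 13.7 kcal/mol up to the saddle point, -55.3 kcal/mol from end to end of the path. The saddle point has C6-C10 at 1.78 Å (bond order 0.60) and C11-O9 at 1.90 Å (bond order 0.46). There the two breaking bonds have come 39% of their way on the mean; in its class, 372 steps computed alike, the median is 39% and eight of ten lie between 36% and 41%: this step lies inside that span. Cut in two at their median reaction energy, -53.4 kcal/mol, these steps stand so: the more downhill half has its saddle points at a median of 39%, the other half at 39%: within a point of each other: in this class the two halves do not part; this step is of the more downhill half. Its class beside two others computed alike, in the order of their median reaction energies; each gives that median and the median of how far the bonds have come at the saddle points: this step's own class, 372 steps: -53.4 kcal/mol, 39%; 198 steps of the kind a transfer of two hydrogens from formic acid to a carbonyl group, drawn as one step: -17.6 kcal/mol, 42%; 110 steps of the kind a Chugaev elimination: +5.0 kcal/mol, 46%. Of every 100 steps of this step's class 0 have the bond in C6-C10's place further along at the saddle point, 83 the one in C11-O9's place, and in 17 the two are level or no call can be made; in this step C11-O9 is the further along. Within 3 points of the median of this step's class: there lie eight of ten or more of its steps, and so much a next step of the class has to allow for.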